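`Fc1cc(F)cc([C:1]#[N+:2][S-:4])c1.CS[CH:8]=[CH2:6]`

A difluorophenyl ring sits on C1, C1 is triple-bonded to N2, and N2 carries S4 at the end of the chain. S4 bears a formal negative charge and N2 a formal positive one. On the alkene, a methylthio group sits on C8, while C6 is a bare methylene end. The step as drawn is `Fc1cc(F)cc([C:1]#[N+:2][S-:4])c1.CS[CH:8]=[CH2:6]>>CS[C@@H:8]1[C:1](c2cc(F)cc(F)c2)=[N:2][S:4][CH2:6]1`.

The step drawn here, read from left to right, is a 1,3-dipolar cycloaddition of a nitrile sulfide to an alkene.

Two bonds form, C1-C8 and S4-C6, and C8-C6 drops to a single bond. The product ring holds five atoms, with the aryl group on the carbon double-bonded to nitrogen and the methylthio group on the next ring carbon.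

The forecaster reasoned that this would be the less natural orientation, with electrophilic C1 meeting substituted C8 and nucleophilic S4 meeting unsubstituted C6. It reasoned that a reactive dipole and an alkene activated by its sulfur donor should still keep the barrier within reach. The forecaster expected the reaction to release energy, since a triple bond and a double bond would be traded for two new sigma bonds and a carbon-nitrogen double bond. It also thought that the weak nitrogen-sulfur bond in the ring would temper that release.

For the figures that follow, unless something else is named, an energy here is an electronic energy at ωB97M-V/def2-TZVP on geometries from B3LYP-D3(BJ)/def2-SVP in the gas phase, and a barrier is counted from the separated molecules.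

For the saddle point, the calculation finds a barrier of 10.4 kcal/mol in electronic energy above the separated molecules at ωB97M-V/def2-TZVP//B3LYP-D3(BJ)/def2-SVP in the gas phase. On the height of this climb, the blind forecast of 14.0 kcal/mol for the barrier in electronic energy above the separated molecules at ωB97M-V/def2-TZVP//B3LYP-D3(BJ)/def2-SVP in the gas phase lies 3.6 kcal/mol over the calculated value.

Next comes a barrier of 11.2 kcal/mol in electronic energy with zero-point energy above the separated molecules at ωB97M-V/def2-TZVP//B3LYP-D3(BJ)/def2-SVP in the gas phase.

The enthalpy of activation is the heat content of the saddle point minus that of the separated molecules, with zero-point and thermal motion counted in. The calculation places a barrier of 10.8 kcal/mol in enthalpy above the separated molecules at ωB97M-V/def2-TZVP//B3LYP-D3(BJ)/def2-SVP in the gas phase.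

On the free-energy side, going from electronic energy to free energy (harmonic, 1 atm) at B3LYP-D3(BJ)/def2-SVP in the gas phase raises the barrier, counted from the separated molecules, by 13.5 kcal/mol. The saddle point then carries a barrier of 23.8 kcal/mol in free energy (harmonic, 1 atm) above the separated molecules at ωB97M-V/def2-TZVP//B3LYP-D3(BJ)/def2-SVP in the gas phase.

A different handling of the low modes gives a barrier of 24.5 kcal/mol in free energy (low modes after Grimme, 1 atm) above the separated molecules at ωB97M-V/def2-TZVP//B3LYP-D3(BJ)/def2-SVP in the gas phase.

A change of standard state gives a barrier of 21.9 kcal/mol in free energy (harmonic, 1 M) above the separated molecules at ωB97M-V/def2-TZVP//B3LYP-D3(BJ)/def2-SVP in the gas phase. With both changes in place, the step has a barrier of 22.7 kcal/mol in free energy (low modes after Grimme, 1 M) above the separated molecules at ωB97M-V/def2-TZVP//B3LYP-D3(BJ)/def2-SVP in the gas phase.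

That leaves where the step leads. The path shows a reaction energy of -36.2 kcal/mol in electronic energy between the minima at the two ends of the path at B3LYP-D3(BJ)/def2-SVP in the gas phase. It also shows a reaction energy of -45.6 kcal/mol in electronic energy between the minima at the two ends of the path at ωB97M-V/def2-TZVP//B3LYP-D3(BJ)/def2-SVP in the gas phase. The two sides show a reaction energy of -52.7 kcal/mol in electronic energy between the separate, relaxed molecules of the two sides at ωB97M-V/def2-TZVP//B3LYP-D3(BJ)/def2-SVP in the gas phase. The blind forecast of -48.0 kcal/mol for the reaction energy in electronic energy between the separate, relaxed molecules of the two sides at ωB97M-V/def2-TZVP//B3LYP-D3(BJ)/def2-SVP in the gas phase lies 4.7 kcal/mol over the calculated value.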